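One molecule, `Clc1ccc([C:6]#[N+:2][S-:4])cc1`, is a chain of three atoms. C6 bears a chlorophenyl ring and is triple-bonded to N2, which carries the positive charge, and N2 is joined to S4, which carries the negative charge. The other molecule, `CO[CH:3]=[CH2:8]`, has a methoxy group on C3 of its double bond, and its far end, C8, is a bare methylene.

Which atoms can meet? Two new bonds must form, and the two ends of the chain can reach the two ends of the double bond in two ways. On the substituted carbon at sulfur path, C6-C8 and S4-C3 form, and the product is `CO[C@H:3]1[CH2:8][C:6](c2ccc(Cl)cc2)=[N:2][S:4]1`. Here the methoxy-bearing C3 sits next to sulfur, and C8 links it to C6. On the substituted carbon at carbon path, C6-C3 and S4-C8 form, and the product is `CO[C@@H:3]1[CH2:8][S:4][N:2]=[C:6]1c1ccc(Cl)cc1`. Here C3 and C6 are direct neighbours, and the methylene C8 stands next to sulfur. Each product is a five-membered ring with sulfur and nitrogen side by side.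

Which way round should the two molecules meet? The forecaster reasoned that the methoxy oxygen would push density toward C8 and give that end the largest lobe of the reactive orbital. It reasoned that the accepting orbital of the chain would be concentrated on C6. The forecaster judged that the best orbital match would pair C6 with C8 and S4 with C3. The forecaster argued that partial positive charge would build on C3 in that orientation, where the methoxy oxygen could stabilize it through a lone pair. The forecaster reasoned that the aryl-bearing C6 would prefer the bare methylene C8 to the methoxy-bearing C3. In the rival orientation the developing charge would sit on C8 with no donor to help. The forecaster expected that the substituted carbon at sulfur path would have the lower barrier, and that this mismatch would open a definite gap between the two.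

Throughout, energies are given in electronic energy at ωB97M-V/def2-TZVP//B3LYP-D3(BJ)/def2-SVP in the gas phase, unless something else is named, and a barrier is counted from the separated molecules. As to the two barriers, the blind forecast that the substituted carbon at sulfur path would have the lower barrier holds: the barrier in electronic energy above the separated molecules at ωB97M-V/def2-TZVP//B3LYP-D3(BJ)/def2-SVP in the gas phase on the substituted carbon at sulfur path, 8.9 kcal/mol, is lower than that on the substituted carbon at carbon path, 12.8 kcal/mol. The blind forecast of 4.0 kcal/mol for the gap by which the substituted carbon at sulfur path would lie below the other, both barriers taken in electronic energy above the separated molecules at ωB97M-V/def2-TZVP//B3LYP-D3(BJ)/def2-SVP in the gas phase, came out 0.1 kcal/mol too large, which counts as a hit.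

What do the two transition states look like? Bond orders are Wiberg bond orders in the IAO basis, at B3LYP-D3(BJ)/def2-SVP. On the path that joins C6 to C8, the optimised structure shows C6-C8 at 2.23 Å and S4-C3 at 3.02 Å at the transition state of the substituted carbon at sulfur path. C6-C8 stands at 29% of its change in bond order, and S4-C3 stands at 18% of its change in bond order.

The rival path poses the same question for its own pair of bonds. Its optimised structure has C6-C3 at 2.19 Å and S4-C8 at 2.66 Å at the transition state of the substituted carbon at carbon path. C6-C3 stands at 34% of its change in bond order, and S4-C8 stands at 31% of its change in bond order.

Where do these geometries stand along the way from the separate molecules to the rings? The transition state is early in both paths.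

How do the two paths stand against each other at the barrier? The substituted carbon at sulfur path is favoured over the substituted carbon at carbon path, of the paths computed: the barrier in electronic energy above the separated molecules at ωB97M-V/def2-TZVP//B3LYP-D3(BJ)/def2-SVP in the gas phase of the substituted carbon at carbon path lies 3.9 kcal/mol above that of the substituted carbon at sulfur path.

What of the far side of the barriers? Each path ends in its own ring, and the energy of that ring against the starting molecules is a separate question. The reaction energy in electronic energy between the separate, relaxed molecules of the two sides at ωB97M-V/def2-TZVP//B3LYP-D3(BJ)/def2-SVP in the gas phase on the substituted carbon at carbon path, -48.2 kcal/mol, is higher than that on the substituted carbon at sulfur path, -51.2 kcal/mol.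

What does the method that produced the geometries say on its own? It supplies a second pair of barriers. The barrier in electronic energy above the separated molecules at B3LYP-D3(BJ)/def2-SVP in the gas phase on the substituted carbon at sulfur path, 3.6 kcal/mol, is lower than that on the substituted carbon at carbon path, 7.8 kcal/mol.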